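Question: follow the rearrangement of `C=C1C=C1C=[N+]=[C-]C` into `C=C1C=C=CN=C1C` along its computed path, and state where the transition state lies, how high the barrier is, and how the forming and the breaking bond stand at chosen points.

Start at the reactant end, with every bond as drawn in `C=[C:4]1C=[C:6]1[CH:1]=[N+:3]=[C-:8]C`. C4 and C6 are two atoms of a three-membered ring. C4 also carries a methylene group outside the ring. C6 carries a chain that runs through C1 and N3 to C8, and C8 bears a methyl group. As drawn, N3 has a formal positive charge and C8 a formal negative one. The product `C=[C:4]1C=[C:6]=[CH:1][N:3]=[C:8]1C` is a six-membered ring with no formal charges, in which C8 is bonded to C4 while C4 and C6 are no longer bonded to each other. Reading the two drawings against each other, C8-C4 forms and C4-C6 breaks. The small ring is thereby opened and its atoms pass into the new ring, with the chain closing it.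

Three things are open. Does the change pass through any resting place, or is there only one climb? Where on the path does the transition state lie? How high is it?

On the shape, the path runs in one stage. To speak of how far a bond has come, a convention is needed: the bond orders are of Wiberg's kind, in the IAO basis. As for the position of the saddle point, the transition state lies at 34% of the stretch of the path in which the bonds change, and judged by how far the bond changes have come, the transition state is early.

Now the height. For all energies below, the level is B3LYP-D3(BJ)/def2-SVP in the gas phase and the energies are given in electronic energy, unless something else is named; a barrier is counted from the minimum at the reactant end of the path. The climb comes out as a barrier in electronic energy above the minimum at the reactant end of the path at B3LYP-D3(BJ)/def2-SVP in the gas phase that comes to 40.7 kcal/mol. Beside it stands a barrier in electronic energy above the minimum at the reactant end of the path at ωB97M-V/def2-TZVP//B3LYP-D3(BJ)/def2-SVP in the gas phase that comes to 36.7 kcal/mol.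

How do the two bonds stand relative to each other in their progress? For the new bond, C8-C4 is half changed at 42% of the stretch of the path in which the bonds change; for the ring bond, C4-C6 is half changed at 39% of that stretch.

Next, look at the molecule beyond the saddle point, where the contact between C8 and C4 and the ring bond between C4 and C6 can be read side by side: 48% into the stretch of the path in which the bonds change, the electronic energy at B3LYP-D3(BJ)/def2-SVP in the gas phase stands at 33.4 kcal/mol above the minimum at the reactant end of the path; C8-C4 is 1.99 Å long (bond order 0.64), C4-C6 is 1.81 Å long (0.34).

What remains is the product end of the stretch. The things to look at there are whether C8-C4 has the length of an ordinary single bond, what is left between C4 and C6, and where the energy stands relative to the starting minimum: 100% into that stretch the energy stands at -18.3 kcal/mol; C8-C4 is 1.57 Å long (bond order 0.97), C4-C6 is 2.27 Å long (0.02).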